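I begin with what is drawn: `O=C(NC[C@@]1([OH:7])CCCCC[C@H]1F)c1cc(-c2ncc(F)cn2)ccc1Cl.Cn1cc[n+:6]([C:1](C)=O)c1.C[C:4](=O)[O-:3]>>C[C:1](=O)[O:7][C@]1(CNC(=O)c2cc(-c3ncc(F)cn3)ccc2Cl)CCCCC[C@H]1F.C[C:4](=O)[OH:3].Cn1cc[n:6]c1`. I read the left side. The substrate is a tertiary alcohol on a seven-membered carbon ring. One ring carbon bears the hydroxyl group and a methylene arm to an amide. The ring carbon next to it bears fluorine. The hydroxyl group is O7 and H7. In the acetyl methylimidazolium, C1 is the acetyl carbon and is bonded to N6, the ring nitrogen with the formal positive charge. The acetate carries its negative charge on O3. Now the right side. O7-C1 forms and H7-O3 forms. C1-N6 breaks and O7-H7 breaks. I have the bonds, so I can name the step.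

The change drawn is an acyl transfer from an acyl imidazolium ion to an alcohol, with a carboxylate taking the proton.

The forecaster had the drawings, the bonds that change, the method and what was asked, but no number. The forecaster reasoned that C1 should be highly electrophilic. It expected the cationic ring to be an excellent leaving group. It argued that charge neutralisation would give a strong driving force. It judged O7 to be a hindered tertiary oxygen, and it thought the neighbouring fluorine would slightly reduce its nucleophilicity. It also reasoned that acetate would give up some of its close contact with the cation, so the barrier should be far from negligible.

The forecaster then pictured the transition state. It reasoned that an alkoxide would be much more basic than acetate in the gas phase. H7 should therefore remain shared, somewhat beyond its normal position on O7. The forecaster thought the imidazole so good a leaving group that no long-lived tetrahedral adduct was likely. C1-N6 should stretch noticeably at the transition state, and it should remain unbroken there.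

I turn to the calculation.

A neural network potential named OrbMol v2 gave both geometries and energies. The potential aims to copy ωB97M-V with def2-TZVPD. Every electronic energy holds a correction from a small network taught on similar steps at the potential's target DFT level.

The scale is gas-phase electronic energy, from the starting minimum; at the reactant end the molecules lie together as one complex.

I want the energy of the whole step. The step has a reaction energy of -17.4 kcal/mol between the path's two minima, where the products stay together as one complex. How high is the saddle point? The computation returns a barrier of 8.2 kcal/mol. The blind forecast of 14.0 kcal/mol for the barrier proved 5.8 kcal/mol too high. Just one starting arrangement and conformer of the partners was followed.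

I take the two new bonds. The saddle point has O7-C1 measuring 1.91 Å in the transition state, and the product has O7-C1 of length 1.36 Å at the product end of the path. On acetate, the saddle point has H7-O3 of length 1.16 Å in the transition structure, and the product has H7-O3 at 0.98 Å in the path's last minimum.

How far has each bond changed? The bond orders are Wiberg values, taken from GFN2-xTB. For the new bonds I read an O7-C1 bond order of 0.37 in the transition structure and an H7-O3 bond order of 0.49. Then I read a C1-N6 bond order of 0.83 and an O7-H7 bond order of 0.34. At acetate I note a C4-O3 bond order of 1.31.

The leaving nitrogen comes next. The optimised structures have C1-N6 at 1.46 Å at the path's start and C1-N6 at 1.51 Å in the transition state. The guess of 1.70 Å for C1-N6 ended up 0.19 Å too long.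

One bond remains, the one from O7 to its hydrogen. The computed structures have O7-H7 at 1.00 Å in the path's first minimum and O7-H7 at 1.26 Å in the transition structure. The forecast of 1.20 Å for O7-H7 ended up 0.06 Å too short. Zero-point energy is missing from the electronic energies, while a hydrogen moves in this step. A hydrogen bond that is not drawn joins a hydrogen on nitrogen that stays on its atom to an oxygen (one bond from C4) at all three points. The path ends with the imidazole off the carbon, and a shallow adduct in between cannot be ruled out at the reference level.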